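The forecaster in this case had the structures, the bonds that change, the level and the medium in hand. It had no number of the calculation, and every expectation below comes from that limited view.

The reaction as drawn is `COC(=O)[C:5](C#N)=[N+:8]=[N-:3].CO/[CH:1]=[CH:4]/C>>COC(=O)[C@@:5]1(C#N)[N:8]=[N:3][C@@H:1](OC)[C@@H:4]1C`. The step drawn here, read from left to right, is a 1,3-dipolar cycloaddition of a diazo compound to an alkene. Partner A is `COC(=O)[C:5](C#N)=[N+:8]=[N-:3]`, which bears N3, C5 and N8, and partner B is `C/[CH:4]=[CH:1]/OC`, which bears C1 and C4. Partner A carries an ester group and a cyano group on C5, and its chain of C5, N8 and N3 is drawn with formal charges on the two nitrogens. Partner B carries a methoxy group on C1 and a methyl group on C4. The product is a ring of five atoms, closed by two new bonds, C5-C4 and N3-C1.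

The forecaster reasoned that C5 should be the acceptor end of the dipole, with its ester and cyano groups making it strongly electron-poor. The methoxy group on C1 was thought to push electron density onto C4, which would make C4 the nucleophilic end. The forecaster expected a short C5-C4 contact and a noticeably longer N3-C1 separation. The forecaster reasoned that a small orbital gap should keep the barrier down. The forecaster concluded that long forming bonds and much bonding left to develop at the nitrogen end should place the transition state early on the path.

At the optimised saddle point the reacting atoms form a ring of five atoms, and the shape is s-trans at the carbonyl group on C5. The carbon end of the ring comes first in this account, and there the structure shows C5-C4 at 2.21 Å at the transition state. The forecast of 2.15 Å for C5-C4 was 0.06 Å too short, which counts as a hit. At the nitrogen terminus the optimised structure has N3-C1 at 2.17 Å. The forecast of 2.60 Å for N3-C1 was 0.43 Å too long. For reference, the ring in the product has C5-C4 at 1.53 Å at the product end of the path and N3-C1 at 1.49 Å.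

Lengths are one measure of progress, and electron distribution offers another. By bond order is meant the Wiberg bond order in the IAO basis, by charge the IAO charge, at B3LYP-D3(BJ)/def2-SVP. In those terms the saddle point has C5-C4 with a bond order of 0.36 at the transition state and N3-C1 with a bond order of 0.37. The bonds within the partners appear as C5-N8 with a bond order of 1.12, C4-C1 with a bond order of 1.40 and N8-N3 with a bond order of 2.22. Measured against the whole path, C5-C4 stands at 37% of its change in bond order, and N3-C1 stands at 40% of its change in bond order. On average the two forming bonds stand at 38% of their change in bond order. The blind forecast that the transition state would be early holds: the saddle point is early. As for the course of the path, the path runs in one stage, and along the path N3-C1 and C5-C4 change together. Between the two molecules, partner A has taken up 0.17 e of charge at the transition state, and partner B has given up 0.17 e of charge at the transition state.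

The discussion can now turn to energies, and the level is ωB97X-D/def2-TZVP//B3LYP-D3(BJ)/def2-SVP in the gas phase and the energies are given in electronic energy, unless something else is named; a barrier is counted from the complex of the two partners. What does it cost each partner to reach its shape at the saddle point? The electronic distortion energy of partner B at B3LYP-D3(BJ)/def2-SVP in the gas phase, 12.9 kcal/mol, is smaller than that of partner A, 31.7 kcal/mol. Once distorted, the two partners meet with an electronic interaction energy of -27.3 kcal/mol between the two distorted partners at the transition state at B3LYP-D3(BJ)/def2-SVP in the gas phase. Over the full path, the calculation places a reaction energy in electronic energy between the minima at the two ends of the path at ωB97X-D/def2-TZVP//B3LYP-D3(BJ)/def2-SVP in the gas phase that comes to -21.5 kcal/mol.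

The height of the saddle point remains, and five functionals can be set side by side on it. With the saddle point and the minima on both sides kept as optimised at B3LYP-D3(BJ)/def2-SVP, the barrier in electronic energy above the complex of the two partners in the gas phase comes to 24.3 kcal/mol at B3LYP-D3(BJ)/def2-SVP, 29.9 kcal/mol at M06-2X/def2-TZVP, 24.1 kcal/mol at PBE0-D3(BJ)/def2-TZVP, 27.6 kcal/mol at ωB97M-V/def2-TZVP and 30.0 kcal/mol at ωB97X-D/def2-TZVP. The blind forecast of 11.0 kcal/mol for the barrier in electronic energy above the complex of the two partners at ωB97X-D/def2-TZVP//B3LYP-D3(BJ)/def2-SVP in the gas phase was 19.0 kcal/mol too low.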